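Three bonds have to change in `Clc1ccccc1[S@:1]([S:8][CH3:3])=[O:6]>>[CH2:3]=[S:8].Clc1ccccc1[S:1][OH:6]`: H3-O6 has to be made, while H3-C3 and S8-S1 have to be broken. As drawn, from left to right, this step is a syn elimination of a thiosulfinate over five centres, giving a thiocarbonyl compound and a sulfenic acid. The reactant, `[CH3:3][S:8][S@:1](=[O:6])c1ccccc1Cl`, is a single molecule with two sulfur atoms bonded to each other. S1 is drawn as a stereocentre. It carries a benzene ring, with a chlorine on the carbon next to the one bound to S1, as well as the doubly bonded O6 and the single bond to S8. S8 has two neighbours, S1 and the methyl carbon C3, and H3 is one of the three hydrogens on C3. O6 takes H3 from that methyl group as S8 parts from S1, and one molecule becomes two. At the saddle point the reacting atoms S1, O6, H3, C3 and S8 form a ring of five atoms. In the products C3-S8 rises to a double bond, with C3 bearing two hydrogens, and S1-O6 drops to a single bond, with O6 now bearing the former H3 and S1 bonded to O6 and the benzene ring. Both barriers are electronic energies in the gas phase, counted from the reactant at its lowest located minimum, on geometries from B3LYP-D3(BJ)/def2-SVP. The barrier of this step: 17.5 kcal/mol at B3LYP-D3(BJ)/def2-SVP; 28.4 kcal/mol at ωB97M-V/def2-TZVP; the move, +10.9 kcal/mol. The median move among 96 steps of its class computed alike is +10.6 kcal/mol; eight of ten are found in the span from +9.5 kcal/mol to +11.8 kcal/mol: this step lies inside that span. On a next step computed alike the B3LYP-D3(BJ)/def2-SVP barrier and the class's median together estimate the barrier that ωB97M-V/def2-TZVP would give, allowance 1.2 kcal/mol: in eight of ten cases or more a counted step stayed within the allowance. With nothing added this step's barriers at B3LYP-D3(BJ)/def2-SVP and at ωB97M-V/def2-TZVP lie 10.9 kcal/mol apart; the sum comes to 28.1 kcal/mol with the median, 0.3 kcal/mol away: within the allowance. This step belongs to the 96 steps counted.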